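In `C[CH:5]=[N+:3]=[N-:4].c1cc([C:7]#[CH:9])ccn1>>C[C@@H:5]1[N:3]=[N:4][C:7](c2ccncc2)=[CH:9]1`, C5 carries a methyl group and one hydrogen and stands next to N3, the central nitrogen of the diazo unit, whose other end is N4. The alkyne has C9 as its terminal carbon, with one hydrogen, and C7 as its inner carbon, which bears a pyridine ring through the ring carbon opposite the ring nitrogen. As drawn, from left to right, this step is a 1,3-dipolar cycloaddition of a diazo compound to an alkyne. Two bonds form, C5-C9 and N4-C7, and the drawn product is a five-membered ring. That ring has a nitrogen-nitrogen double bond between N3 and N4 and a carbon-carbon double bond between C7 and C9.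

From the structures one would expect the filled orbital of the diazo compound to meet the empty orbital of the alkyne. The forecaster reasoned that the pyridine ring should lower that empty orbital. It reasoned that the methyl group should raise that filled orbital. Both effects should pull the barrier slightly below that of the unsubstituted parent case. The forecaster reasoned that two pi bonds would become two sigma bonds. It expected a strongly exothermic step for that reason.

To put numbers on this, energies are given in electronic energy at ωB97M-V/def2-TZVP//B3LYP-D3(BJ)/def2-SVP in the gas phase and a barrier is counted from the separated molecules, unless something else is named. The calculation gives a barrier that comes to 12.5 kcal/mol in electronic energy above the separated molecules at ωB97M-V/def2-TZVP//B3LYP-D3(BJ)/def2-SVP in the gas phase. As for this climb, the blind forecast of 13.0 kcal/mol for the barrier in electronic energy above the separated molecules at ωB97M-V/def2-TZVP//B3LYP-D3(BJ)/def2-SVP in the gas phase turned out 0.5 kcal/mol too high, which counts as a hit.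

The saddle point and its minima can be carried to other levels. One set of structures, the saddle point and the minima on both sides as optimised at B3LYP-D3(BJ)/def2-SVP, gives a barrier in electronic energy above the separated molecules in the gas phase of 8.8 kcal/mol at B3LYP-D3(BJ)/def2-SVP, 13.2 kcal/mol at B3LYP/6-31G(d), 7.5 kcal/mol at B3LYP-D3(BJ)/6-31G(d), 7.9 kcal/mol at PBE0-D3(BJ)/def2-SVP and 12.5 kcal/mol at ωB97M-V/def2-TZVP. Three comparisons start from the level at which the geometries were optimised. In the first comparison, set against B3LYP-D3(BJ)/def2-SVP, B3LYP/6-31G(d)//B3LYP-D3(BJ)/def2-SVP raises the barrier, counted from the separated molecules, by 4.4 kcal/mol; both barriers are in electronic energy in the gas phase. In the second, set against B3LYP-D3(BJ)/def2-SVP, B3LYP-D3(BJ)/6-31G(d)//B3LYP-D3(BJ)/def2-SVP lowers the barrier, counted from the separated molecules, by 1.3 kcal/mol; both barriers are in electronic energy in the gas phase. In the third, set against B3LYP-D3(BJ)/def2-SVP, PBE0-D3(BJ)/def2-SVP//B3LYP-D3(BJ)/def2-SVP moves the barrier, counted from the separated molecules, by 0.9 kcal/mol: the two values count as about the same; both barriers are in electronic energy in the gas phase.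

The step leads to the five-membered ring. The path ends with a -57.1 kcal/mol reaction energy in electronic energy between the minima at the two ends of the path at ωB97M-V/def2-TZVP//B3LYP-D3(BJ)/def2-SVP in the gas phase. The same minima carry a -53.1 kcal/mol reaction energy in electronic energy between the minima at the two ends of the path at B3LYP-D3(BJ)/def2-SVP in the gas phase. The separate molecules show a -60.1 kcal/mol reaction energy in electronic energy between the separate, relaxed molecules of the two sides at ωB97M-V/def2-TZVP//B3LYP-D3(BJ)/def2-SVP in the gas phase. The blind forecast of -42.0 kcal/mol for the reaction energy in electronic energy between the separate, relaxed molecules of the two sides at ωB97M-V/def2-TZVP//B3LYP-D3(BJ)/def2-SVP in the gas phase turned out 18.1 kcal/mol too high.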